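`CC(=O)[C:9]#[N+:6][O-:2].C1CC1[C:3]#[CH:8]`

The bonds to be made are C9-C8 and O2-C3, and the bonds whose order changes are N6-O2, C9-N6 and C8-C3, all in this reaction: `CC(=O)[C:9]#[N+:6][O-:2].C1CC1[C:3]#[CH:8]>>CC(=O)[c:9]1[n:6][o:2][c:3](C2CC2)[cH:8]1`. The step drawn here, read from left to right, is a 1,3-dipolar cycloaddition of a nitrile oxide to an alkyne.

The nitrile oxide `CC(=O)[C:9]#[N+:6][O-:2]` is built on a chain of three heavy atoms, C9, N6 and O2. A triple bond joins C9 to N6, and a single bond joins N6 to O2. N6 carries a formal positive charge and O2 a formal negative charge. C9 bears an acetyl group, a carbonyl carbon with a methyl group on it, and this is the one substituent on the chain. The alkyne `[CH:8]#[C:3]C1CC1` has its triple bond between C3 and C8. C8 is the terminal carbon and bears a hydrogen, and C3 bears a cyclopropyl group, a three-membered carbon ring whose bonds stay as drawn.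

C9 and O2 are the two ends of the chain, and C8 and C3 are the two ends of the triple bond. The reaction as drawn pairs C9 with the hydrogen-bearing C8, and O2 with the cyclopropyl-bearing C3. C9-C8 is a new bond between two carbons, and O2-C3 is a new bond between oxygen and carbon. In the same step, C9-N6 drops to a double bond and C8-C3 drops to a double bond, while N6-O2 is drawn as a single bond on both sides. At the saddle point the reacting atoms C9, N6, O2, C3 and C8 form a ring of five atoms.

The product `CC(=O)[c:9]1[cH:8][c:3](C2CC2)[o:2][n:6]1` is a neutral isoxazole: a new five-membered ring in which C9 bears the acetyl group, C3 bears the cyclopropyl group and C8 bears the hydrogen.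

In this class two molecules meet at the saddle point; level, geometries and harmonic frequencies: B3LYP-D3(BJ)/def2-SVP, gas phase; both barriers count from the separated molecules. Vibrations keep half a quantum each even at absolute zero: the zero-point energy; its change on the way to the saddle point goes into the barrier. This reaction's barrier: 4.7 kcal/mol in electronic energy, 5.0 kcal/mol with zero-point energy; the correction is +0.3 kcal/mol. 118 reactions counted for the class: a median correction of +0.6 kcal/mol, four in five between +0.3 kcal/mol and +1.0 kcal/mol. A margin of 0.4 kcal/mol around the electronic barrier plus 0.6 kcal/mol took in at least four in five of these reactions: keep it for a further reaction. This reaction's own sum, 5.3 kcal/mol, misses the computed 5.0 kcal/mol by 0.3 kcal/mol: inside the margin.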